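In `c1csc([C:4]#[N+:9][O-:5])c1` the carbon C4 bears a thiophene ring, attached through a ring carbon next to sulfur, and is joined by a triple bond to N9. N9 carries a formal positive charge and is singly bonded to O5, which carries a formal negative charge. In `FC(F)(F)[N:7]=[CH2:6]` the nitrogen N7 bears a trifluoromethyl group and is joined by a double bond to C6, a methylene end with two hydrogens. Written as one step, the two partners give the ring: `c1csc([C:4]#[N+:9][O-:5])c1.FC(F)(F)[N:7]=[CH2:6]>>FC(F)(F)[N:7]1[C:4](c2cccs2)=[N:9][O:5][CH2:6]1`. As drawn, from left to right, this step is a 1,3-dipolar cycloaddition of a nitrile oxide to an imine.

Comparing the two sides of the drawing, two bonds form: C4-N7 and O5-C6. C4 and O5 are the two ends of the three-atom chain C4, N9, O5, while N7 and C6 are the two ends of the double bond. In `FC(F)(F)[N:7]1[CH2:6][O:5][N:9]=[C:4]1c1cccs1` a ring of five atoms closes, running N7, C4, N9, O5, C6 and back to N7. The trifluoromethyl group stays on N7, now a ring atom, and the thiophene ring stays on C4. N7-C6 drops to a single bond, C4-N9 is drawn as a double bond on the product side, and the formal charges on N9 and O5 are gone from the drawing.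

The setting, unless another is named: electronic energy, B3LYP-D3(BJ)/def2-SVP, the gas phase, with a barrier measured from the complex of the two partners. Bond orders are Wiberg bond orders in the IAO basis. On the path, the bonds to look at are C4-N7 and O5-C6, the pair that the drawing adds. 27% into the stretch of the path in which the bonds change, the electronic energy at B3LYP-D3(BJ)/def2-SVP in the gas phase stands at 12.8 kcal/mol above the complex of the two partners; C4-N7 is 2.29 Å long (bond order 0.15), O5-C6 is 2.22 Å long (0.20). Where does the transition state lie? 42% of the stretch of the path in which the bonds change lies before the transition state. The calculation assigns the transition state a barrier of 14.5 kcal/mol above the complex of the two partners, in electronic energy at B3LYP-D3(BJ)/def2-SVP in the gas phase. Beside it stands a barrier of 15.2 kcal/mol above the complex of the two partners, in electronic energy at ωB97M-V/def2-TZVP//B3LYP-D3(BJ)/def2-SVP in the gas phase. How far have the two forming bonds moved at that point? At the transition state the two forming bonds stand, on average, at 31% of their change in bond order; under 40% counts as early and over 60% as late, so it is early; the per cent of the stretch measures something else, the place on the way. Do C4-N7 and O5-C6 change together or one after the other? Along the path O5-C6 and C4-N7 change together. O5-C6 reaches half of its change at 55% of the stretch of the path in which the bonds change, and C4-N7 reaches half of its change at 58% of that stretch. Along the path the bonds change in one stage.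

The pairs to look at again are C4 with N7 and O5 with C6. 51% into the stretch of the path in which the bonds change, the electronic energy at B3LYP-D3(BJ)/def2-SVP in the gas phase stands at 13.5 kcal/mol above the complex of the two partners; C4-N7 is 2.03 Å long (bond order 0.42), O5-C6 is 1.98 Å long (0.44). From the point at 51% of that stretch the energy has 43.3 kcal/mol yet to fall to the minimum at the product end of the path. The calculation gives a -29.8 kcal/mol reaction energy between the minima at the two ends of the path, in electronic energy at B3LYP-D3(BJ)/def2-SVP in the gas phase.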